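A: Start from the drawing, `CC/[CH:6]=[CH:3]/[CH2:5][O:8][C:1]#[N:2]`. C6 carries an ethyl group and is doubly bonded to C3. C3 is joined to the methylene C5, and C5 hangs on O8. O8 bears the cyano carbon C1, which ends in N2.

B: And the product, `CC[C@H:6]([CH:3]=[CH2:5])[N:2]=[C:1]=[O:8]`?

A: N2-C6 forms and O8-C5 breaks. C5-C3 and O8-C1 rise to double bonds, C3-C6 drops to a single bond, and C1-N2 drops from a triple to a double bond. The reacting atoms form a ring of six atoms at the transition state.

B: What would one expect for the height?

A: The forecaster reasoned that the cyano group on the oxygen should make the bond to the methylene easy to stretch. It reasoned that the ethyl-bearing allyl part could carry some positive character. The nitrogen lone pair was expected to be ready to bond, so the forecaster expected a barrier below that of an all-carbon shift of this kind.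

B: And the energy of reaction?

A: The forecaster thought the isocyanate should be much the more stable isomer. It expected the move of the alkene to the chain end to cost something, but it judged that the heteroatom change would outweigh it.

B: Then fix the convention.

A: For what comes next, the level is ωB97M-V/def2-TZVP//B3LYP-D3(BJ)/def2-SVP in the gas phase and the energies are given in electronic energy, unless something else is named; a barrier is counted from the reactant at its lowest located minimum. The saddle point stands at a barrier of 17.2 kcal/mol in electronic energy above the reactant at its lowest located minimum at ωB97M-V/def2-TZVP//B3LYP-D3(BJ)/def2-SVP in the gas phase.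

B: On the height, the blind forecast of 25.0 kcal/mol for the barrier in electronic energy above the reactant at its lowest located minimum at ωB97M-V/def2-TZVP//B3LYP-D3(BJ)/def2-SVP in the gas phase came out 7.8 kcal/mol too high. Now the two sides.

A: The blind forecast of -20.0 kcal/mol for the reaction energy in electronic energy between the separate, relaxed molecules of the two sides at ωB97M-V/def2-TZVP//B3LYP-D3(BJ)/def2-SVP in the gas phase came out 5.9 kcal/mol too high.

B: Go through the kinds of energy.

A: Going from electronic energy to electronic energy with zero-point energy at B3LYP-D3(BJ)/def2-SVP in the gas phase lowers the barrier, counted from the reactant at its lowest located minimum, by 1.3 kcal/mol. Next, going from electronic energy to enthalpy at B3LYP-D3(BJ)/def2-SVP in the gas phase lowers the barrier, counted from the reactant at its lowest located minimum, by 1.7 kcal/mol.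

B: And the harmonic free energy?

A: Going from electronic energy to free energy (harmonic, 1 atm) at B3LYP-D3(BJ)/def2-SVP in the gas phase moves the barrier, counted from the reactant at its lowest located minimum, by 0.1 kcal/mol, which counts as about the same. With the other treatment of soft vibrations the calculation has a barrier of 16.6 kcal/mol in free energy (low modes after Grimme, 1 atm) above the reactant at its lowest located minimum at ωB97M-V/def2-TZVP//B3LYP-D3(BJ)/def2-SVP in the gas phase.

B: The standard state?

A: For dissolved species it is a fixed reference concentration of one mole per litre, where a gas is referred to a fixed pressure. Here the result is a barrier of 16.6 kcal/mol in free energy (low modes after Grimme, 1 M) above the reactant at its lowest located minimum at ωB97M-V/def2-TZVP//B3LYP-D3(BJ)/def2-SVP in the gas phase.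

B: Same geometries, other levels?

A: Side by side, the barrier in electronic energy above the reactant at its lowest located minimum in the gas phase, always with the saddle point and the minima on both sides as optimised at B3LYP-D3(BJ)/def2-SVP, comes to 12.7 kcal/mol at B3LYP-D3(BJ)/def2-SVP, 12.1 kcal/mol at B3LYP-D3(BJ)/6-31G(d), 21.0 kcal/mol at M06-2X/6-31G(d) and 17.2 kcal/mol at ωB97M-V/def2-TZVP. Against the geometry's own level, set against B3LYP-D3(BJ)/def2-SVP, B3LYP-D3(BJ)/6-31G(d)//B3LYP-D3(BJ)/def2-SVP moves the barrier, counted from the reactant at its lowest located minimum, by 0.6 kcal/mol, which counts as about the same, both in electronic energy in the gas phase.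

B: The remaining one?

A: Set against B3LYP-D3(BJ)/def2-SVP, M06-2X/6-31G(d)//B3LYP-D3(BJ)/def2-SVP raises the barrier, counted from the reactant at its lowest located minimum, by 8.3 kcal/mol, both in electronic energy in the gas phase.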